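`COC(=O)[C@@:6]12[C@](C)(C=O)C[C@@H:3]([CH:8]=[N:7]1)[N:5]=[N:1]2`

The forecaster thought first of the bridge of two nitrogen atoms between C6 and C3. The step in question is this one: `COC(=O)[C@@:6]12[C@](C)(C=O)C[C@@H:3]([CH:8]=[N:7]1)[N:5]=[N:1]2>>COC(=O)[C:6]1=[N:7][CH:8]=[CH:3]C[C@@]1(C)C=O.[N:5]#[N:1]`.

The step drawn here, read from left to right, is a retro-Diels-Alder loss of dinitrogen from the bicyclic adduct of an azine and an alkene.

What can be read off the drawing? N1 is bonded to C6 and N5 to C3, and N1 and N5 share a double bond. C6 also carries the ester group and stands next to the ring carbon that bears the methyl and aldehyde groups, while C3 carries a single hydrogen. C6-N1 and N5-C3 break. C6-N7 rises to a double bond, C3-C8 rises to a double bond, and C8-N7 drops to a single bond. N1 and N5 leave as dinitrogen, and a six-membered ring stays behind.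

How high should the barrier be, and where should the transition state lie? The forecaster reasoned that the bridge was weakly held and that the barrier should be low. The forecaster expected a strong driving force from the triple bond of the dinitrogen and from the new conjugation with the ester group. It reasoned that so exothermic a step should have an early transition state.

How should the two breaking bonds differ? The forecaster expected them to break unequally. It reasoned that loosening C6-N1 would put radical or partial charge character on a carbon that the ester group could delocalize. It thought that C3 would gain its stabilization later, from the new C3-C8 double bond. C6-N1 should therefore stand considerably longer than N5-C3 at the transition state.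

What does the whole step come to in energy? Energies are given in electronic energy with zero-point energy at ωB97M-V/def2-TZVP//B3LYP-D3(BJ)/def2-SVP in the gas phase, unless something else is named, and a barrier is counted from the reactant at its lowest located minimum. For the whole step the calculation has a -40.3 kcal/mol reaction energy in electronic energy with zero-point energy between the separate, relaxed molecules of the two sides at ωB97M-V/def2-TZVP//B3LYP-D3(BJ)/def2-SVP in the gas phase.

How high is the climb on the way there? The path runs in one stage. The climb comes out as a barrier of 7.9 kcal/mol in electronic energy with zero-point energy above the reactant at its lowest located minimum at ωB97M-V/def2-TZVP//B3LYP-D3(BJ)/def2-SVP in the gas phase. The blind forecast of 18.0 kcal/mol for the barrier in electronic energy with zero-point energy above the reactant at its lowest located minimum at ωB97M-V/def2-TZVP//B3LYP-D3(BJ)/def2-SVP in the gas phase came out 10.1 kcal/mol too high.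

How long are the breaking bonds at the saddle point? Starting from C6-N1 at 1.53 Å at the reactant end of the path, the optimised path arrives at C6-N1 at 1.87 Å at the transition state. The forecast of 2.20 Å for C6-N1 came out 0.33 Å too long. The bond at the other end of the bridge runs from N5-C3 at 1.51 Å at the reactant end of the path to N5-C3 at 1.73 Å at the transition state. The forecast of 1.92 Å for N5-C3 came out 0.19 Å too long.

How much of the change in bonding is done at that point? By bond order is meant the Wiberg bond order in the IAO basis, by charge the IAO charge, at B3LYP-D3(BJ)/def2-SVP. The two breaking bonds show a C6-N1 bond order of 0.54 at the transition state and an N5-C3 bond order of 0.65. Inside the ring the computed structure has a C6-N7 bond order of 1.26, a C3-C8 bond order of 1.18 and a C8-N7 bond order of 1.62. The pair of nitrogen atoms stands at an N1-N5 bond order of 2.32. Measured against the two ends of the path, C6-N1 has made 40% of its change in bond order, and N5-C3 has made 31% of its change in bond order. The two breaking bonds have made 35% of their change in bond order on average. The blind forecast that the transition state would be early holds: the transition state is early.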